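Before any energy, what do the drawings themselves settle? In `C[S@:3](=[O:5])[CH2:6][CH2:2]CCl` and `C[S@:3](=[O:5])[CH2:6][CH2:2]C(F)(F)F`, S3 carries a methyl group, O5 and a three-carbon chain that begins at C6. C6 is joined to C2, and C2 holds H2. One group differs: C2 bears a chloromethyl group in the 3-chloropropyl member and a trifluoromethyl group in the 3,3,3-trifluoropropyl member. Which bonds must change? H2-O5 forms, H2-C2 breaks, C6-S3 breaks, S3-O5 drops to a single bond and C2-C6 gains double-bond character. The varied group therefore stands on an atom that loses a bond. Both steps give `CSO`, along with `C=CCCl` from the one member and `C=CC(F)(F)F` from the other.

What could be expected from these structures alone? The forecaster reasoned that negative charge would gather on C2 at the saddle point. It argued that anything stabilising that charge should pull the barrier down. It expected the trifluoromethyl group on C2 to stabilise that charge strongly. It expected less from the chloromethyl group because it mistakenly thought that group's single chlorine would stand one bond further from C2, when in fact the chlorine and the fluorines stand equally far from C2. The forecaster concluded that the 3,3,3-trifluoropropyl member would have the lower barrier, and it guessed the size of the gap too.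

Energies are given in electronic energy at ωB97M-V/def2-TZVP//B3LYP-D3(BJ)/def2-SVP in the gas phase, unless something else is named, and a barrier is counted from the reactant at its lowest located minimum. The blind forecast that the 3,3,3-trifluoropropyl member would have the lower barrier holds: the barrier in electronic energy above the reactant at its lowest located minimum at ωB97M-V/def2-TZVP//B3LYP-D3(BJ)/def2-SVP in the gas phase for the 3-chloropropyl member, 35.8 kcal/mol, is higher than that for the 3,3,3-trifluoropropyl member, 33.9 kcal/mol. On the size of the gap, the blind forecast of 2.5 kcal/mol for the gap by which the 3,3,3-trifluoropropyl member would lie below the other, both barriers taken in electronic energy above the reactant at its lowest located minimum at ωB97M-V/def2-TZVP//B3LYP-D3(BJ)/def2-SVP in the gas phase, came out 0.6 kcal/mol too large, which counts as a hit. In the calculation, the barrier in electronic energy above the reactant at its lowest located minimum at ωB97M-V/def2-TZVP//B3LYP-D3(BJ)/def2-SVP in the gas phase of the 3-chloropropyl member lies 1.9 kcal/mol above that of the 3,3,3-trifluoropropyl member. Does the ordering hang on the method? The barrier in electronic energy above the reactant at its lowest located minimum at B3LYP-D3(BJ)/def2-SVP in the gas phase for the 3,3,3-trifluoropropyl member, 22.9 kcal/mol, is lower than that for the 3-chloropropyl member, 24.4 kcal/mol.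

What has to be known next is the shape of each transition state. Bond orders are Wiberg bond orders in the IAO basis and charges are IAO charges, at B3LYP-D3(BJ)/def2-SVP. What happens at the atom that carries the varied group? H2-C2 at the transition state of the 3,3,3-trifluoropropyl member, 1.41 Å, is longer than that bond at the transition state of the 3-chloropropyl member, 1.37 Å. And where that hydrogen is going? H2-O5 at the transition state of the 3-chloropropyl member, 1.25 Å, is longer than that bond at the transition state of the 3,3,3-trifluoropropyl member, 1.21 Å. How do these two bonds stand within each member? At the transition state of the 3-chloropropyl member, H2-C2 and H2-O5 are about equally far along, and at the transition state of the 3,3,3-trifluoropropyl member, H2-C2 and H2-O5 are about equally far along. What of the carbon-sulfur bond? C6-S3 at the transition state of the 3,3,3-trifluoropropyl member, 2.32 Å, is shorter than that bond at the transition state of the 3-chloropropyl member, 2.37 Å. Where do the saddle points stand on the path? The transition state is central in both members. And where does the step end? The reaction energy in electronic energy between the separate, relaxed molecules of the two sides at ωB97M-V/def2-TZVP//B3LYP-D3(BJ)/def2-SVP in the gas phase for the 3,3,3-trifluoropropyl member, 21.5 kcal/mol, is higher than that for the 3-chloropropyl member, 20.1 kcal/mol.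

Charges remain to be checked. The two members are about the same in the charge on H2, the charge on C6 and the charge on O5, all at the transition state. At S3, the charge on S3 at the transition state of the 3-chloropropyl member, 0.65 e, is more negative than that at the transition state of the 3,3,3-trifluoropropyl member, 0.69 e. On C2, the atom with the varied group, the charge on C2 at the transition state of the 3-chloropropyl member, -0.28 e, is more positive than that at the transition state of the 3,3,3-trifluoropropyl member, -0.35 e. Does the charge on C2 go along with the barrier?

In this pair the lower barrier in electronic energy above the reactant at its lowest located minimum at ωB97M-V/def2-TZVP//B3LYP-D3(BJ)/def2-SVP in the gas phase goes with the more negative charge on C2 at the transition state.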